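Both sides of the step share one drawing: every atom keeps its bonded partners, and every ring and substituent stays attached. The two molecules are `CCc1cccc(C)[c:6]1[NH:7][C:4](=[O:2])[c:3]1c(C)n(-c2ccccc2)n[n:5]1`, compound P, and `Cc1ccc(S(=O)(=O)N2CC[CH:12]([C:10](=[O:8])[NH:11][c:13]3ccccc3Br)CC2)c(C)c1`, compound Q. In each the step is a turn about the carbon-nitrogen bond of an N-aryl amide. At the moving part the drawings share a carbonyl group joined to a nitrogen that carries one hydrogen and a benzene ring. They part at the neighbours of that unit. In compound P, C4 bears C3 of a five-membered triazole ring, whose N5 lies beside C3, and the benzene ring on N7 carries an ethyl group and a methyl group on the two carbons next to C6. In compound Q, C10 bears C12, a carbon of a six-membered piperidine ring with a sulfonyl group on its nitrogen, and the benzene ring on N11 carries one bromine atom next to C13. The origin of structures and energies is a neural network potential named OrbMol v2. The account opens with the atoms on the nitrogen of the first drawing. C6 and H7 of compound P trade places: C6 is on the side of O2 before the turn, H7 after the turn. The torsion angle O2-C4-N7-H7 of compound P is about 175° before the turn, 52° in the transition structure and about 0° after the turn, and the dihedral angle O2-C4-N7-C6 of compound P goes from about 5° before the turn to -67° at the transition state and to about -160° after the turn. At the transition state C6 and H7 of compound P straddle the carbonyl plane and lean toward O2. C4-N7 of compound P moves from 1.36 Å through 1.44 Å at the transition state to 1.36 Å, and before the turn the sum of the three bond angles at N7 of compound P is 359°, at the saddle point about 330°, after the turn 357°. Attention then moves to the bond on the far side of the carbonyl carbon. C4-C3 of compound P goes from 1.48 Å before the turn to 1.47 Å at the saddle and to 1.48 Å after the turn, and the departure from flat about C4-C3 of compound P reads about 15° in the transition state, against about 0° before the turn and about 30° after the turn. The group joined through C6-N7 of compound P turns as well. The contact H7···N5 of compound P moves from 2.3 Å through 3.6 Å at the transition state to 3.9 Å. The energy comes next. Gas-phase electronic energy is meant, counted from the starting form. The path passes through a saddle point 20.2 kcal/mol above the start for compound P. One starting conformer of each molecule was followed. The step of compound P ends 4.9 kcal/mol above its start, with 15.3 kcal/mol for the reverse step of compound P. OrbMol v2 imitates ωB97M-V/def2-TZVPD. The same reading applies to the second drawing. C13 and H11 of compound Q trade places: C13 is on the side of O8 before the turn, H11 after the turn. C10-N11 of compound Q goes from 1.37 Å before the turn to 1.45 Å in the transition state and to 1.38 Å after the turn. Two further axes join in. A turn about C12-C10 of compound Q comes with the motion, and a turn about N11-C13 of compound Q comes with the motion. The path here carries a barrier of 15.2 kcal/mol for compound Q. The end of compound Q lies 1.8 kcal/mol above the start. Each molecule has a single located transition state here, and more may exist. Set side by side, the two paths give one figure. The barrier of compound P is 5.0 kcal/mol higher than that of compound Q. The axis in both drawings joins the same kinds of atom. These molecules differ in more than the groups next to the axis.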